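Two bonds have to be made in `c1ccc([C:3]#[N+:9][CH2-:6])cc1.c1coc([C:4]#[CH:8])c1>>c1ccc([C:3]2=[N:9][CH2:6][C:4](c3ccco3)=[CH:8]2)cc1`: C3-C8 and C6-C4. The step drawn here, read from left to right, is a 1,3-dipolar cycloaddition of a nitrile ylide to an alkyne. The nitrile ylide `[CH2-:6][N+:9]#[C:3]c1ccccc1` offers a chain of three heavy atoms, C3, N9 and C6. C3 carries a phenyl ring and is joined to N9 by a triple bond. N9 bears a formal positive charge. C6, attached to N9, is a methylene end with a formal negative charge. The alkyne `[CH:8]#[C:4]c1ccco1` offers the two carbons of its triple bond, C4 and C8. C4 carries a furan ring, attached through the ring carbon next to the furan oxygen, and C8 is the terminal carbon, with one hydrogen on it. The two ends of the ylide meet the two ends of the alkyne in one particular pairing: the phenyl-bearing C3 takes the hydrogen-bearing C8, and the methylene carbon C6 takes the furan-bearing C4. No bond breaks outright in this drawing; C8-C4 drops to a double bond. The product `[CH:8]1=[C:4](c2ccco2)[CH2:6][N:9]=[C:3]1c1ccccc1` holds a new five-membered ring of C3, C8, C4, C6 and N9, and both formal charges are gone. In that ring C3 bears the phenyl ring and a double bond to a neutral N9, C6 is a ring methylene, and C4 and C8 keep the furan ring and the hydrogen across their double bond. The two barriers are taken from the separated molecules; one level serves throughout, B3LYP-D3(BJ)/def2-SVP, for geometries and harmonic frequencies too; free energies are for ideal gases at 1 atm each, 298.15 K; in this class two molecules meet at the saddle point. The Gibbs free energy of activation is the electronic barrier plus the changes in zero-point energy and thermal enthalpy, plus the entropy term, which is minus the temperature times the change in entropy. In free energy the barrier of this step reads 14.7 kcal/mol, in electronic energy 2.8 kcal/mol: they differ by the correction, +11.9 kcal/mol. The entropy term alone comes to +11.4 kcal/mol: at the saddle point two molecules move as one unit, and free motion has turned into vibration. In the 167 steps counted for this class the median correction is +12.6 kcal/mol, four in five from +11.6 kcal/mol to +13.7 kcal/mol; this step's correction lies inside that range. For a further step of the class: its electronic barrier plus 12.6 kcal/mol, margin 1.1 kcal/mol: enough in at least four of five counted steps. Applied here the rule yields 15.4 kcal/mol, the calculation 14.7 kcal/mol; that leaves 0.7 kcal/mol, which is inside the margin.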